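Allyl azide, `C=CC[N:5]=[N+:7]=[N-:3]`, carries its allyl group on N5, and the chain of three nitrogens runs on through N7 to the terminal N3, which bears no group. The alkyne `Brc1ccc([C:6]#[CH:4])cc1` has two distinct ends: C6 bears the bromophenyl ring and C4 bears a hydrogen. Each partner thus has a substituted end and a bare end, N5 and C6 on the substituted side, N3 and C4 on the other. Either end of the azide can meet either end of the alkyne, and this gives a fork with two paths.

One orientation is `C=CC[N:5]=[N+:7]=[N-:3].Brc1ccc([C:6]#[CH:4])cc1>>C=CC[n:5]1[n:7][n:3][cH:4][c:6]1-c1ccc(Br)cc1`. Here N5-C6 and N3-C4 form, the substituted carbon meets the substituted nitrogen, and in the product `C=CCn1nncc1-c1ccc(Br)cc1` the bromophenyl ring stands on the ring carbon next to the allyl-bearing nitrogen. The rival orientation is `C=CC[N:5]=[N+:7]=[N-:3].Brc1ccc([C:6]#[CH:4])cc1>>C=CC[n:5]1[n:7][n:3][c:6](-c2ccc(Br)cc2)[cH:4]1`. Here N5-C4 and N3-C6 form, the substituted carbon meets the terminal nitrogen, and in the product `C=CC[n:5]1[cH:4][c:6](-c2ccc(Br)cc2)[n:3][n:7]1` the carbon C4 with its hydrogen stands between N5 and C6. Each product holds a triazole ring of five atoms, three nitrogens and two carbons. The two paths go by the names substituted carbon at substituted nitrogen and substituted carbon at terminal nitrogen.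

Which orientation should have the lower barrier? From the structures alone, the forecaster reasoned that the bromophenyl ring on C6 would lower the empty orbital of the alkyne and place its larger coefficient on C4. It reasoned that the filled orbital of the azide would be largest at N3 and at N5, and that the pairing of N3 with C4 and N5 with C6 should be the favoured one. Against that, the forecaster expected a cost on the same path, where the aryl and allyl groups would be brought next to each other across the forming N5-C6 bond. The rival path should keep the two groups apart, but its orbital match should be the poorer one. The forecaster judged that the two effects would be of similar magnitude, and that the two barriers would come out about the same. The forecaster expected that the substituted carbon at substituted nitrogen path would have the slightly lower barrier.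

Unless something else is named, an energy here is an electronic energy at ωB97M-V/def2-TZVP on geometries from B3LYP-D3(BJ)/def2-SVP in the gas phase and a barrier is counted from the separated molecules. The blind forecast that the two barriers would come out about the same does not hold: the barrier in electronic energy above the separated molecules at ωB97M-V/def2-TZVP//B3LYP-D3(BJ)/def2-SVP in the gas phase on the substituted carbon at terminal nitrogen path, 19.9 kcal/mol, is higher than that on the substituted carbon at substituted nitrogen path, 18.2 kcal/mol. On the size of the separation, the blind forecast of 0.7 kcal/mol for the gap between the two barriers in electronic energy above the separated molecules at ωB97M-V/def2-TZVP//B3LYP-D3(BJ)/def2-SVP in the gas phase came out 1.0 kcal/mol too small.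

The saddle points themselves come next, and in each of them the reacting atoms form a ring of five atoms. For their description, bond orders are Wiberg bond orders in the IAO basis and charges are IAO charges, at B3LYP-D3(BJ)/def2-SVP. The two forming bonds of one saddle point span 2.22 Å for N5-C6 and 2.13 Å for N3-C4 at the transition state of the substituted carbon at substituted nitrogen path. The two forming bonds of its rival span 2.14 Å for N5-C4 and 2.27 Å for N3-C6 at the transition state of the substituted carbon at terminal nitrogen path.

With both geometries in view, the comparison of the paths can be stated: the substituted carbon at substituted nitrogen path is favoured over the substituted carbon at terminal nitrogen path, of the paths computed. In numbers, the barrier in electronic energy above the separated molecules at ωB97M-V/def2-TZVP//B3LYP-D3(BJ)/def2-SVP in the gas phase of the substituted carbon at substituted nitrogen path lies 1.7 kcal/mol below that of the substituted carbon at terminal nitrogen path.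

What sets the two saddle points apart can be taken one question at a time. On the progress of the forming bonds, at the transition state of the substituted carbon at substituted nitrogen path, N3-C4 and N5-C6 are about equally far along, and at the transition state of the substituted carbon at terminal nitrogen path, N5-C4 and N3-C6 are about equally far along. As for the position on the path, the transition state is early in both paths. On the azide ends, the two paths are about the same in the charge on N5 and the charge on N3, all at the transition state. The alkyne carbons are the place to compare next, and they carry a charge of -0.22 e on C4 at the transition state of the substituted carbon at substituted nitrogen path and a charge of -0.02 e on C6, against a charge of -0.19 e on C4 at the transition state of the substituted carbon at terminal nitrogen path and a charge of -0.06 e on C6. At the far end of both paths stand the two triazoles, and there the reaction energy in electronic energy between the separate, relaxed molecules of the two sides at ωB97M-V/def2-TZVP//B3LYP-D3(BJ)/def2-SVP in the gas phase on the substituted carbon at substituted nitrogen path, -74.8 kcal/mol, is higher than that on the substituted carbon at terminal nitrogen path, -76.0 kcal/mol. Last comes the pair of barriers from the geometry optimisations: the barrier in electronic energy above the separated molecules at B3LYP-D3(BJ)/def2-SVP in the gas phase on the substituted carbon at terminal nitrogen path, 14.0 kcal/mol, is higher than that on the substituted carbon at substituted nitrogen path, 12.1 kcal/mol.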